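Bonds to make and break in `CN1[CH2:9][CH:6]=[C:7](c2ccco2)[CH2:5]1>>Cn1[cH:9][cH:6][c:7](-c2ccco2)[cH:5]1.[H][H]`: H9-H5 forms, while H9-C9 and C5-H5 break. That makes two carbon-hydrogen bonds lost and one hydrogen-hydrogen bond made, and the new bond joins two atoms that start on different carbons.

The reactant by itself, `CN1[CH2:9][CH:6]=[C:7](c2ccco2)[CH2:5]1`, is a five-membered ring of one nitrogen and four carbons, with a methyl group on the nitrogen. Walking round the ring from the nitrogen gives C9, C6, C7, C5, and back to the nitrogen. C9 and C5 are the two methylene carbons, each bonded to the nitrogen. Each gives up one hydrogen here, H9 from C9 and H5 from C5, and keeps its other hydrogen. C6 and C7 are joined by the ring's one double bond as drawn. C6 carries a hydrogen. C7 carries the furyl group, and that group stays bonded to C7 on both sides of the arrow, with its own ring untouched.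

Now the bookkeeping at the carbons. Take H9 off C9 and H5 off C5, and each of those carbons is one bond short. Four electrons leave in the two carbon-hydrogen bonds; H9-H5 takes two, and two stay in the ring. C9-C6 rises to a double bond, C7-C5 rises to a double bond, and C6-C7 drops to a single bond. So the ring ends with two double bonds where it began with one, and `Cn1[cH:9][cH:6][c:7](-c2ccco2)[cH:5]1` is a pyrrole ring, still with its methyl group on nitrogen and its furyl group on C7, next to a free hydrogen molecule, `[H][H]`. The nitrogen keeps its three bonds throughout, and every species drawn is neutral.

All of these bond changes belong to the same step. How high is its saddle point?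

Energies are electronic, at B3LYP-D3(BJ)/def2-SVP; the barrier is counted from the minimum at the reactant end of the path; each number in a solvent rests on single points at the gas-phase geometries and is set against the gas phase; 0.5 kcal/mol or less counts as about the same. For this step the calculation finds a barrier of 45.6 kcal/mol in the gas phase. With the conductor-like model, acetonitrile lowers the barrier by 1.2 kcal/mol; toluene lowers it by 0.7 kcal/mol. With SMD, acetonitrile lowers the barrier by 1.0 kcal/mol; toluene lowers it by 0.3 kcal/mol: the second counts as about the same as in the gas phase. The conductor-like model and SMD lie within 0.5 kcal/mol of each other in the barrier, for each solvent. Charges are IAO charges. The named atoms are the four ring carbons C5, C6, C7 and C9 and the hydrogens H9 and H5: H9-C9 and C5-H5 break, H9-H5 forms, C9-C6 and C7-C5 rise to double bonds, and C6-C7 drops to a single bond. Signs aside, the named atoms bear 0.21 e less charge at the transition state than at the reactant end of the path. Of every 100 steps computed alike whose named atoms bear over 0.10 e less charge, signs aside, at the transition state, acetonitrile in the conductor-like model lowers the barrier in 31, leaves it about the same in 37 and raises it in 32: this step is one of the 31 with the lower barrier; in SMD acetonitrile lowers this step's barrier.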